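The question asks for the barrier and the transition state of each of the two orientations of the cycloaddition of `[N-:6]=[N+:5]=[CH:7]S(=O)(=O)c1ccccc1` to `[CH:3]#[C:4]SC`.

Start with the structures as drawn. In the diazo compound the phenylsulfonyl group sits on C7, which also bears one hydrogen and is the carbon end of the chain C7, N5, N6. In the alkyne the methylthio group sits on C4, and the other end of the triple bond, C3, bears a hydrogen. Two bonds form on each path, from the chain ends C7 and N6 to the two alkyne carbons, and the fork lies in which carbon goes to which end.

The first path is the substituted carbon at carbon path, `O=S(=O)(c1ccccc1)[CH:7]=[N+:5]=[N-:6].CS[C:4]#[CH:3]>>CS[C:4]1=[CH:3][N:6]=[N:5][C@@H:7]1S(=O)(=O)c1ccccc1`. Here C7-C4 forms and N6-C3 forms. Its product is `CS[C:4]1=[CH:3][N:6]=[N:5][C@@H:7]1S(=O)(=O)c1ccccc1`, whose ring runs C7, C4, C3, N6, N5, with the two substituted carbons as neighbours.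

The second path is the substituted carbon at nitrogen path, `O=S(=O)(c1ccccc1)[CH:7]=[N+:5]=[N-:6].CS[C:4]#[CH:3]>>CS[C:4]1=[CH:3][C@@H:7](S(=O)(=O)c2ccccc2)[N:5]=[N:6]1`. Here C7-C3 forms and N6-C4 forms. Its product is `CS[C:4]1=[CH:3][C@@H:7](S(=O)(=O)c2ccccc2)[N:5]=[N:6]1`, whose ring runs C7, C3, C4, N6, N5, with C3 standing between the two substituted carbons.

On each path C7-N5 drops to a single bond, the triple bond between C3 and C4 drops to a double bond, and the reacting atoms form a ring of five atoms at the transition state.

The forecaster reasoned that the phenylsulfonyl group would pull electron density out of the dipole and that the methylthio group would make the alkyne the electron-rich partner. It reasoned that the main orbital pairing would be the filled orbital of the alkyne with the empty orbital of the diazo compound. It argued that the methylthio group would push the largest filled-orbital coefficient onto C3 and that C7 would carry the larger coefficient of the dipole. The forecaster judged that a C7-C3 bond would pair large with large, whereas a C7-C4 bond would pair large with small. It also thought that the two groups on neighbouring ring atoms would count against the substituted carbon at carbon path. The forecaster expected that the substituted carbon at nitrogen path would have the lower barrier, and it guessed a size for the gap as well.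

Barriers are counted from the separated molecules; unless something else is named they are given in electronic energy, in the gas phase, at ωB97M-V/def2-TZVP//B3LYP-D3(BJ)/def2-SVP. On the direction of the gap, the blind forecast that the substituted carbon at nitrogen path would have the lower barrier holds: the barrier in electronic energy above the separated molecules at ωB97M-V/def2-TZVP//B3LYP-D3(BJ)/def2-SVP in the gas phase on the substituted carbon at nitrogen path, 14.6 kcal/mol, is lower than that on the substituted carbon at carbon path, 16.4 kcal/mol. The blind forecast of 2.5 kcal/mol for the gap by which the substituted carbon at nitrogen path would lie below the other, both barriers taken in electronic energy above the separated molecules at ωB97M-V/def2-TZVP//B3LYP-D3(BJ)/def2-SVP in the gas phase, came out 0.7 kcal/mol too large, which counts as a hit.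

Set side by side, the barrier in electronic energy above the separated molecules at ωB97M-V/def2-TZVP//B3LYP-D3(BJ)/def2-SVP in the gas phase of the substituted carbon at carbon path lies 1.8 kcal/mol above that of the substituted carbon at nitrogen path. The substituted carbon at nitrogen path is favoured over the substituted carbon at carbon path, of the paths computed.

The next question is what the two transition states look like. By bond order is meant the Wiberg bond order in the IAO basis, by charge the IAO charge, at B3LYP-D3(BJ)/def2-SVP. The transition state is early in both paths, and the two paths are about the same in the mean share of their change in bond order that the two forming bonds have made and the charge on N6, all at the transition state.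

The measure that sets the two apart is the synchronicity: the synchronicity at the transition state of the substituted carbon at carbon path, 0.94, is larger than that at the transition state of the substituted carbon at nitrogen path, 0.77. Of the two new bonds on the first path, C7-C4 and N6-C3 are about equally far along at the transition state of the substituted carbon at carbon path.

Atom by atom, the charges on the second path are a charge of -0.36 e on C7 at the transition state of the substituted carbon at nitrogen path, a charge of -0.26 e on C3 and a charge of -0.24 e on C4. On the first path stand a charge of -0.38 e on C7 at the transition state of the substituted carbon at carbon path, a charge of -0.21 e on C4 and a charge of -0.27 e on C3.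

The two products come next, and the reaction energy in electronic energy between the separate, relaxed molecules of the two sides at ωB97M-V/def2-TZVP//B3LYP-D3(BJ)/def2-SVP in the gas phase on the substituted carbon at nitrogen path, -57.4 kcal/mol, and that on the substituted carbon at carbon path, -57.9 kcal/mol, are about the same.

A second pair of barriers completes the comparison: the barrier in electronic energy above the separated molecules at B3LYP-D3(BJ)/def2-SVP in the gas phase on the substituted carbon at carbon path, 9.8 kcal/mol, is higher than that on the substituted carbon at nitrogen path, 8.2 kcal/mol.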